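The forecaster could see the two structures, the bonds that change, the level and the medium; it could see no number of the calculation. Partner A is `O=[CH:5]O`, which bears C5 and H5, and partner B is `[CH2:2]=[CH:4][C:6](O)=[C:7]=N`, which bears C2, C4, C6 and C7. The bonds C2-H5 and C5-C7 form and C5-H5 breaks, so H5 passes to the methylene end C2 while C5 joins C7, the carbon bonded to nitrogen. The reacting atoms C5, H5, C2, C4, C6 and C7 form a ring of six atoms at the transition state.

How high should the barrier be? The forecaster judged that it would be governed mainly by how easily C5-H5 could be cleaved and how well C7 could accept a carbon partner. The hydroxyl group on C6 was mistakenly thought to push electron density toward C2 and so to help C2 take up the hydrogen; its π donation in fact goes to C7. The forecaster reasoned that C5-H5 was a strong bond, and it guessed a figure for the barrier from that.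

What should the transition state look like? The forecaster expected the hydrogen transfer to run somewhat ahead of the carbon-carbon bond formation, and it guessed one length for C2-H5 and one for C5-C7 from that picture. The forecaster pictured forming bonds partly developed and a moderate release of energy, and it concluded that the transition state would be central.

What kind of path does the calculation trace? The path has a single stage, and its saddle point has a single imaginary frequency of 1032i cm-1. Which atoms move in that mode? Of the stretching of the three forming and breaking bonds in the imaginary mode, C2-H5 makes up 50%, and of the stretching of the three forming and breaking bonds in the imaginary mode, C5-H5 makes up 46%. For the remaining bond, of the stretching of the three forming and breaking bonds in the imaginary mode, C5-C7 makes up 4%.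

Now the bond to the migrating hydrogen. The optimised structure has C2-H5 at 1.53 Å at the transition state, against C2-H5 at 1.10 Å at the product end of the path. The blind forecast of 1.45 Å for C2-H5 at the transition state came out 0.08 Å too short, which counts as a hit.

The carbon-carbon contact is the next question. The computed geometry has C5-C7 at 2.00 Å, against C5-C7 at 1.52 Å at the product end of the path. The blind forecast of 2.05 Å for C5-C7 at the transition state came out 0.05 Å too long, which counts as a hit.

C5-H5 breaks in this step. The path has C5-H5 at 1.11 Å at the reactant end of the path and then C5-H5 at 1.28 Å at the transition state.

How far have the bonds come? Bond orders are Wiberg bond orders in the IAO basis and charges are IAO charges, at B3LYP-D3(BJ)/def2-SVP. The saddle point carries C2-H5 with a bond order of 0.33 at the transition state, C5-C7 with a bond order of 0.40 and C5-H5 with a bond order of 0.56. Along the chain of partner B stand C6-C7 with a bond order of 1.22, C6-C4 with a bond order of 1.40 and C2-C4 with a bond order of 1.43. C2-H5 has made 34% of its change in bond order, and C5-C7 has made 41% of its change in bond order. C5-H5 has made 37% of its change in bond order, and C5-H5 and C2-H5 are about equally far along at the transition state. By bond order, the blind forecast that the hydrogen transfer would run somewhat ahead does not hold: C5-C7 is further along than C2-H5. The three forming and breaking bonds have made 38% of their change in bond order on average at the transition state, with a synchronicity of 0.95 at the transition state. The blind forecast that the transition state would be central does not hold: the transition state is early.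

Which way does charge travel between the partners? Partner B has given up 0.13 e of charge at the transition state, and partner A has taken up 0.13 e of charge at the transition state. On the frontier orbitals, the gap from the HOMO of partner B to the LUMO of partner A at B3LYP-D3(BJ)/def2-SVP, 5.5 eV, is smaller than the gap from the HOMO of partner A to the LUMO of partner B at B3LYP-D3(BJ)/def2-SVP, 7.1 eV.

What remains is the energy of the step. Energies are given in electronic energy at ωB97M-V/def2-TZVP//B3LYP-D3(BJ)/def2-SVP in the gas phase, unless something else is named, and a barrier is counted from the complex of the two partners. Between the two ends of the path lies a -33.4 kcal/mol reaction energy in electronic energy between the minima at the two ends of the path at ωB97M-V/def2-TZVP//B3LYP-D3(BJ)/def2-SVP in the gas phase. The cost of reaching the saddle point can be split by partner. The 19.4 kcal/mol of electronic energy to distort partner A, the 30.0 kcal/mol of electronic energy to distort partner B and the electronic interaction energy of -23.9 kcal/mol between them add up to the barrier of 25.5 kcal/mol in electronic energy above the separated molecules at B3LYP-D3(BJ)/def2-SVP in the gas phase. For the step as a whole, the calculation gives a barrier of 37.5 kcal/mol in electronic energy above the complex of the two partners at ωB97M-V/def2-TZVP//B3LYP-D3(BJ)/def2-SVP in the gas phase. The blind forecast of 38.0 kcal/mol for the barrier in electronic energy above the complex of the two partners at ωB97M-V/def2-TZVP//B3LYP-D3(BJ)/def2-SVP in the gas phase came out 0.5 kcal/mol too high, which counts as a hit.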